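What could the forecaster see, and what could it not? It had the drawn structures, the bonds that change, the level of theory and the medium, and it had no number from the calculation. The drawing is this: `COC(=O)C[NH2+:4][BH3-:1].C[C@H](Cl)[CH:3]=[O:5]>>COC(=O)C[NH:4][BH2:1].C[C@H](Cl)[CH2:3][OH:5]`. The step drawn here, read from left to right, is a transfer of two hydrogens from an amine borane to a carbonyl group. Partner A is `[BH3-:1][NH2+:4]CC(=O)OC`, which bears B1, N4, H4 and H1, and partner B is `C[C@H](Cl)[CH:3]=[O:5]`, which bears C3 and O5.

What can be read off the drawing with no calculation at all? In partner A, N4 carries H4, B1 carries H1, and N4 and B1 are joined to each other. N4 also bears a methylene that leads to the ester group. In partner B, C3 is double-bonded to O5, and the carbon next to C3 carries a chlorine and a methyl group. On the right of the arrow, the former H1 is bonded to C3 and the former H4 is bonded to O5. Two bonds must form, H4-O5 and H1-C3, and two must break, H4-N4 and B1-H1, while C3-O5 drops to a single bond. None of that says how high the step climbs, how long the new bonds are at the transition state, or how far the step has gone there.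

The forecaster turned to these questions with reasoning alone. The forecaster reasoned that the chlorine next to C3 would make that carbon more electrophilic and would lower the barrier. The forecaster thought that the ester group beyond N4 would make H4 more acidic and would slightly weaken the hydridic character of H1. The forecaster judged that these two effects would roughly cancel. The forecaster guessed a single figure for the barrier above the complex of the two partners on that footing. The forecaster argued that a weak boron-hydrogen bond and a dative nitrogen-boron bond would be traded for strong bonds to carbon and oxygen, but it was mistaken about the nitrogen-boron bond, which is kept while a nitrogen-hydrogen bond breaks. It concluded from that supposed trade that the transition state would be central. The forecaster also guessed a length at the transition state for H1-C3 and for H4-O5. It reasoned that H4 would be pulled toward O5 by the negative charge that the arriving hydride would build there.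

Now the calculation. How high is the step? What follows is enthalpy at ωB97M-V/def2-TZVP on geometries from B3LYP-D3(BJ)/def2-SVP in the gas phase, with each barrier counted from the complex of the two partners, wherever nothing else is named. The calculation gives an 8.8 kcal/mol barrier in enthalpy above the complex of the two partners at ωB97M-V/def2-TZVP//B3LYP-D3(BJ)/def2-SVP in the gas phase. The blind forecast of 18.0 kcal/mol for the barrier in enthalpy above the complex of the two partners at ωB97M-V/def2-TZVP//B3LYP-D3(BJ)/def2-SVP in the gas phase came out 9.2 kcal/mol too high.

And what lies at the other end of the path? The step ends with a reaction energy of -21.2 kcal/mol in enthalpy between the minima at the two ends of the path at ωB97M-V/def2-TZVP//B3LYP-D3(BJ)/def2-SVP in the gas phase. How is the path built between those ends? The path runs in one stage.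

Next, the geometry of the saddle point. What is the distance between H1 and C3 there? The optimised structure has H1-C3 at 1.40 Å at the transition state. The forecast of 1.45 Å for H1-C3 came out 0.05 Å too long, which counts as a hit. The same question goes to the oxygen side. Here the structure has H4-O5 at 1.42 Å. The forecast of 1.35 Å for H4-O5 came out 0.07 Å too short, which counts as a hit.

Those lengths need a yardstick: what do the bonds measure at the ends of the path? The product end supplies H1-C3 at 1.10 Å at the product end of the path and H4-O5 at 0.97 Å. The reactant end supplies H4-N4 at 1.03 Å at the reactant end of the path and B1-H1 at 1.23 Å. The saddle point then has H4-N4 at 1.12 Å at the transition state and B1-H1 at 1.36 Å.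

For a second measure, bond orders are Wiberg bond orders in the IAO basis and charges are IAO charges, at B3LYP-D3(BJ)/def2-SVP. Which way does charge move between the partners? The gap from the HOMO of partner B to the LUMO of partner A at B3LYP-D3(BJ)/def2-SVP, 6.8 eV, is larger than the gap from the HOMO of partner A to the LUMO of partner B at B3LYP-D3(BJ)/def2-SVP, 6.0 eV. In the computed path, partner A has given up 0.28 e of charge at the transition state, and partner B has taken up 0.28 e of charge at the transition state. What does boron do meanwhile? The reactant end has B1 with a charge of -0.35 e at the reactant end of the path, and the saddle point has B1 with a charge of -0.17 e at the transition state.

What has happened to the bonds around H1? B1-H1 has covered 45% of the way to its product bond order, and H1-C3 has covered 43% of the way to its product bond order. At the transition state, B1-H1 and H1-C3 are about equally far along. And around H4? H4-N4 has covered 25% of the way to its product bond order at the transition state, and H4-O5 has covered 27% of the way to its product bond order. B1-H1 is further along than H4-N4 at the transition state. Two neighbouring bonds also take part: the saddle point carries a bond order of 1.40 for C3-O5 at the transition state and a bond order of 0.89 for B1-N4. On average the four forming and breaking bonds stand at 35% of their change in bond order, with a synchronicity of 0.83 at the transition state. Where on the path, then, does the transition state stand? The blind forecast that the transition state would be central does not hold: the transition state is early.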